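Which bonds have to be made and broken in this step, and how high is its barrier: `COC(=O)C[C@H:9]1O[CH2:4][CH:6]=[CH:5]1>>COC(=O)C[c:9]1o[cH:4][cH:6][cH:5]1.[H][H]`?

The step drawn here, read from left to right, is a loss of dihydrogen from a five-membered ring (a 1,4-elimination across the ring).

Start with the bonds, each named by its atoms. H9-H4 forms. H9-C9 and C4-H4 break. Three bonds of the ring change their order as well: C9-C5 rises to a double bond, C6-C4 rises to a double bond, and C5-C6 drops to a single bond.

Now look at where these atoms stand in the reactant, `COC(=O)C[C@@H:9]1[CH:5]=[CH:6][CH2:4]O1`. Its ring has five atoms: C9, the ring oxygen, C4, C6 and C5, with C5 and C6 joined by the one double bond of the ring. The oxygen lies between C9 and C4, and these two carbons carry the hydrogens that are lost. C9 is a stereocentre as drawn. It bears H9, the ring oxygen, C5 and a side chain, a methylene group that leads to a methyl ester. C4 is a ring methylene: it bears H4, a second hydrogen that stays in place, the ring oxygen and C6. C5 and C6 each bear one hydrogen, and these two hydrogens take no part. The ester group and its methylene hold none of the bonds that change.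

The organic product, `COC(=O)C[c:9]1[cH:5][cH:6][cH:4]o1`, is a furan: its ring now holds two carbon-carbon double bonds, C9 bears the side chain and no hydrogen, and C4 bears one hydrogen. The other product is dihydrogen, `[H][H]`.

Barriers from the reactant at its lowest located minimum, in electronic energy, in the gas phase, on geometries optimised at B3LYP-D3(BJ)/def2-SVP.

This step's barrier is 51.6 kcal/mol at B3LYP-D3(BJ)/def2-SVP and 53.3 kcal/mol at B3LYP-D3(BJ)/def2-TZVP: it moves by +1.7 kcal/mol.

For that change the class's median is +0.9 kcal/mol over 149 steps computed alike; eight of ten lie between +0.3 kcal/mol and +1.7 kcal/mol; this step lies at the upper edge of that span.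

For a next step of this class computed alike: add the class's median to the barrier at B3LYP-D3(BJ)/def2-SVP and allow for 0.8 kcal/mol: so near the sum came to the barrier at B3LYP-D3(BJ)/def2-TZVP in eight of ten or more of these steps.

For this step too the sum came within the allowance: 52.5 kcal/mol, 0.8 kcal/mol from its barrier at B3LYP-D3(BJ)/def2-TZVP.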